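What actually sits on the reacting atoms of `C#[C:8][CH2:4][N:6](C)[C:3](C)=O>>C[N:6]=[CH2:4].C#[C:8][C:3](C)=O`? N6 carries a methyl group as well as C3 and C4. C3 is the carbonyl carbon of an acetyl group, with its oxygen and a methyl group attached. C4 is a methylene between N6 and C8, and C8 is the inner carbon of the terminal triple bond. Read against the right-hand side, C3-C8 forms, C4-C8 breaks, N6-C3 breaks, and C4-N6 rises to a double bond. One molecule becomes two: `[CH2:4]=[N:6]C`, which keeps C4 and N6, and `C#[C:8][C:3](C)=O`, which holds C3 and C8.

What was the path built on? The saddle point and the minima on both sides were optimised at B3LYP-D3(BJ)/def2-SVP, in the gas phase. At that saddle point the reacting atoms form a ring of four atoms. Every other level is a single point on those structures. Two things remain open. How high is the barrier to this ring, and how much does the answer depend on the level that is asked?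

A number means little until its terms are fixed: barriers are counted from the minimum at the reactant end of the path; unless something else is named they are given in electronic energy, in the gas phase, at B3LYP-D3(BJ)/def2-SVP. For the level of the geometry, the calculation arrives at a barrier in electronic energy above the minimum at the reactant end of the path at B3LYP-D3(BJ)/def2-SVP in the gas phase that comes to 86.4 kcal/mol. Can that figure be taken on its own? A sceptic asks for another level on the same structures, and a single point supplies a barrier in electronic energy above the minimum at the reactant end of the path at M06-2X/def2-TZVP//B3LYP-D3(BJ)/def2-SVP in the gas phase that comes to 87.9 kcal/mol. A further single point brings a barrier in electronic energy above the minimum at the reactant end of the path at ωB97M-V/def2-TZVP//B3LYP-D3(BJ)/def2-SVP in the gas phase that comes to 86.6 kcal/mol.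

What separates the two ends of the path, with the two fragments formed? The optimised minima carry a reaction energy of 32.7 kcal/mol in electronic energy between the minima at the two ends of the path at B3LYP-D3(BJ)/def2-SVP in the gas phase. Single points on them supply a reaction energy of 33.6 kcal/mol in electronic energy between the minima at the two ends of the path at M06-2X/def2-TZVP//B3LYP-D3(BJ)/def2-SVP in the gas phase. The remaining level contributes a reaction energy of 32.1 kcal/mol in electronic energy between the minima at the two ends of the path at ωB97M-V/def2-TZVP//B3LYP-D3(BJ)/def2-SVP in the gas phase.

What, then, is the difference in the barrier against the level of the geometry, taken in the same order? Going from B3LYP-D3(BJ)/def2-SVP to M06-2X/def2-TZVP//B3LYP-D3(BJ)/def2-SVP, in electronic energy in the gas phase, raises the barrier, counted from the minimum at the reactant end of the path, by 1.5 kcal/mol. For the remaining level, going from B3LYP-D3(BJ)/def2-SVP to ωB97M-V/def2-TZVP//B3LYP-D3(BJ)/def2-SVP, in electronic energy in the gas phase, moves the barrier, counted from the minimum at the reactant end of the path, by 0.1 kcal/mol, which counts as about the same.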